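The step as drawn is `CO[c:9]1o[cH:7][cH:4][cH:6]1.Fc1ccccc1C[CH:3]=[O:8]>>CO[C@:9]12O[C@H:7]([CH:4]=[CH:6]1)[O:8][C@@H:3]2Cc1ccccc1F`. In the furan, C9 carries the methoxy group and stands next to the ring oxygen; C7, bonded to the same ring oxygen, carries a hydrogen. In the aldehyde, C3 carries a hydrogen and a methylene group, and that methylene leads to a benzene ring with fluorine on the neighbouring ring carbon; O8 is the carbonyl oxygen. As drawn, from left to right, this step is a hetero-Diels-Alder reaction of a diene with a heterodienophile. Two bonds form: C9-C3 forms between the ring carbon with the methoxy group and the aldehyde carbon, and C7-O8 forms between the second ring carbon beside the ring oxygen and the carbonyl oxygen. In the furan ring, C9-C6 drops to a single bond, C4-C7 drops to a single bond and C6-C4 rises to a double bond; in the aldehyde, C3-O8 drops to a single bond. The ring oxygen stays bonded to both C9 and C7, so the product is a bridged bicycle with the methoxy group on a bridgehead.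

The saddle point and the minima on both sides were optimised at B3LYP-D3(BJ)/def2-SVP in gas phase; every other level here is a single point on those structures. At the saddle point the reacting atoms form a ring of six atoms, and the transition state is endo. How high is the barrier at the level of the optimisation, what is the reaction energy there, and what values do the other levels give? Unless something else is named, barriers are counted from the separated molecules and given in electronic energy, in the gas phase, at B3LYP-D3(BJ)/def2-SVP. For the step itself the calculation finds a barrier that comes to 19.7 kcal/mol in electronic energy above the separated molecules at B3LYP-D3(BJ)/def2-SVP in the gas phase. Beside that barrier stands a 0.4 kcal/mol reaction energy in electronic energy between the separate, relaxed molecules of the two sides at B3LYP-D3(BJ)/def2-SVP in the gas phase.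

The first single point keeps the basis set and gives a barrier that comes to 30.2 kcal/mol in electronic energy above the separated molecules at B3LYP/def2-SVP//B3LYP-D3(BJ)/def2-SVP in the gas phase. Its companion is a 9.4 kcal/mol reaction energy in electronic energy between the separate, relaxed molecules of the two sides at B3LYP/def2-SVP//B3LYP-D3(BJ)/def2-SVP in the gas phase. From B3LYP-D3(BJ)/def2-SVP to B3LYP/def2-SVP//B3LYP-D3(BJ)/def2-SVP the barrier, counted from the separated molecules, rises by 10.5 kcal/mol; both barriers are in electronic energy in the gas phase.

A further single point, with a different functional and a different basis set, yields a barrier that comes to 20.5 kcal/mol in electronic energy above the separated molecules at PBE0-D3(BJ)/def2-TZVP//B3LYP-D3(BJ)/def2-SVP in the gas phase. Next to it stands a -2.6 kcal/mol reaction energy in electronic energy between the separate, relaxed molecules of the two sides at PBE0-D3(BJ)/def2-TZVP//B3LYP-D3(BJ)/def2-SVP in the gas phase. From B3LYP-D3(BJ)/def2-SVP to PBE0-D3(BJ)/def2-TZVP//B3LYP-D3(BJ)/def2-SVP the barrier, counted from the separated molecules, moves by 0.8 kcal/mol: the two values count as about the same; both barriers are in electronic energy in the gas phase.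

The remaining single point, with the basis set of the previous one and a functional of its own, arrives at a barrier that comes to 25.7 kcal/mol in electronic energy above the separated molecules at ωB97X-D/def2-TZVP//B3LYP-D3(BJ)/def2-SVP in the gas phase. The step there comes with a 1.6 kcal/mol reaction energy in electronic energy between the separate, relaxed molecules of the two sides at ωB97X-D/def2-TZVP//B3LYP-D3(BJ)/def2-SVP in the gas phase. From B3LYP-D3(BJ)/def2-SVP to ωB97X-D/def2-TZVP//B3LYP-D3(BJ)/def2-SVP the barrier, counted from the separated molecules, rises by 6.0 kcal/mol; both barriers are in electronic energy in the gas phase. Outside that comparison, ωB97M-V/def2-TZVP, which benchmarks usually find more accurate, gives this step a barrier of 22.9 kcal/mol and a reaction energy of -3.2 kcal/mol on the same geometries. In electronic energy the step is therefore downhill, not uphill.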